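The bonds that have to be made and broken are read from the atom labels of `CN(C)C(=O)c1cc[c:4]([N:9]=[N+:2]=[N-:3])[n:8]c1>>CN(C)C(=O)c1cc[c:4]2[n:9][n:2][n:3][n:8]2c1`. The step drawn here, read from left to right, is an azide-tetrazole ring closure. N8-N3 is the one bond that forms, and no bond is drawn as broken. The reactant is a pyridine whose ring nitrogen is N8. The neighbouring ring carbon C4 carries the azide group through N9, and the chain runs from N9 over N2 to N3, with a formal positive charge on N2 and a formal negative charge on N3. The other ring neighbour of N8 is a carbon bearing hydrogen. The dimethylamide group stands on the ring carbon across from C4. In the product, N3 is bonded to N8, and a five-membered tetrazole ring of C4, N9, N2, N3 and N8 shares the atoms C4 and N8 with the six-membered ring. N8 now has three ring bonds, the product carries no formal charges, and C4-N9 gains double-bond character. A solvent model enters by single points alone, on the geometries optimised in the gas phase; as its zero a barrier has the reactant at its lowest located minimum; the level is B3LYP-D3(BJ)/def2-SVP throughout, and the kind of energy is electronic. From the gas phase to a conductor-like polarizable continuum model of toluene this step's barrier goes from 20.7 kcal/mol to 20.1 kcal/mol: a change of -0.6 kcal/mol. With 414 steps of this class counted, a median shift of -0.6 kcal/mol is found, and a span of -0.9 kcal/mol to -0.2 kcal/mol for eight of ten; this step, itself counted, lies within that span. For a further step that belongs to this class, the class's rule gives that step's barrier in the conductor-like model of toluene as the one in the gas phase less 0.6 kcal/mol; the margin that goes with the estimate is 0.4 kcal/mol, the farthest that the span runs from its median; what the margin covers is the shift's spread among the counted steps, not a model's error; with 0.4 kcal/mol of margin on 0.6 kcal/mol, eight cases of ten share the sign of the shift, while its size runs from -0.9 kcal/mol to -0.2 kcal/mol. For the step at hand, 20.7 kcal/mol less 0.6 kcal/mol gives 20.1 kcal/mol, the very value computed in the conductor-like model of toluene, to the tenth; with nothing taken off the gap would be 0.6 kcal/mol.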